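In `CC(=O)[C:6](C)=[N+:5]=[N-:8].C[C:3]#[C:7]Br>>CC(=O)[C@@:6]1(C)[N:5]=[N:8][C:7](Br)=[C:3]1C`, an acetyl group and a methyl group sit on the diazo carbon C6, a methyl group sits on the alkyne carbon C3, and a bromine atom sits on the alkyne carbon C7. As drawn, from left to right, this step is a 1,3-dipolar cycloaddition of a diazo compound to an alkyne. The diazo compound contains a chain of three atoms, C6, N5 and N8. C6 is joined to N5 by a double bond, and N5 is joined to N8 by another; N5 bears a formal positive charge and the end atom N8 a formal negative charge. C6 carries no hydrogen. Its two remaining bonds go to the methyl group and to the carbonyl carbon of the acetyl group, and that carbon-oxygen double bond stands directly next to a reacting atom. In the alkyne, C3 and C7 are joined by a triple bond, and each carries one substituent. The two substituents differ, so the two alkyne carbons are distinct. As drawn, the carbon end of the chain, C6, meets the methyl-bearing C3, and the nitrogen end, N8, meets the bromine-bearing C7. Two bonds form, C6-C3 and N8-C7, and no bond breaks. C6-N5 drops to a single bond. C3-C7, triple in the alkyne, is a double bond in the product. The product is a neutral five-membered ring of C6, N5, N8, C7 and C3 with no formal charges, and it holds a double bond between N5 and N8. C6 is now a saturated ring carbon with four different neighbours: the acetyl group, the methyl group, N5 and C3. On geometries from B3LYP-D3(BJ)/def2-SVP throughout: electronic energies in the gas phase, with barriers from the separated molecules. This step's barrier is 13.9 kcal/mol at B3LYP-D3(BJ)/def2-SVP and 16.6 kcal/mol at B3LYP-D3(BJ)/def2-TZVP: it moves by +2.7 kcal/mol. That move has a median of +2.8 kcal/mol in its class (226 steps computed alike) and runs from +1.8 kcal/mol to +4.6 kcal/mol in eight of ten: this step lies inside that span. A next step of this class computed alike: its barrier at B3LYP-D3(BJ)/def2-SVP plus the class's median, give or take 1.8 kcal/mol, is what to expect at B3LYP-D3(BJ)/def2-TZVP: it held in eight of ten or more of these steps. For this step too the sum came within the allowance: 16.7 kcal/mol, 0.1 kcal/mol from its barrier at B3LYP-D3(BJ)/def2-TZVP.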